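`COC(=O)[C@@:8]12[C@@H](C)[C@H](Cl)[C@@H:9]([CH:2]=[CH:4]1)[O:7][C:6]2=O`

The methyl ester group sits on C8 and a single hydrogen on C9 in the bicyclic reactant of the step `COC(=O)[C@@:8]12[C@@H](C)[C@H](Cl)[C@@H:9]([CH:2]=[CH:4]1)[O:7][C:6]2=O>>COC(=O)[C:8]1=[CH:4][CH:2]=[CH:9][C@@H](Cl)[C@@H]1C.O=[C:6]=[O:7]`. C8 is a quaternary carbon: besides the ester carbon it is bonded to C4, to C6 and to a ring carbon that bears a methyl group. C9 is bonded to C2, to O7 and to a ring carbon that bears a chlorine atom. The carbons that bear the methyl group and the chlorine atom are bonded to each other. C2 and C4 carry one hydrogen each and are joined by the one carbon-carbon double bond of the reactant. C6 carries a carbonyl oxygen and is bonded to O7. Three bridges of two atoms each link C8 and C9: C4 with C2, the methyl-bearing carbon with the chlorine-bearing carbon, and C6 with O7. Any two of these bridges make up a six-membered ring. As drawn, from left to right, this step is a retro-Diels-Alder loss of carbon dioxide from the bicyclic adduct of a 2-pyrone and an alkene.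

Read in that direction, the drawing has two bonds break: C8-C6 and C9-O7. These two breaks release the bridge of C6 and O7 as `O=[C:6]=[O:7]`. In that molecule O7-C6 rises to a double bond, and C6 keeps the carbonyl oxygen that it carried in the reactant. The remaining atoms stay in one six-membered ring, `COC(=O)[C:8]1=[CH:4][CH:2]=[CH:9][C@@H](Cl)[C@@H]1C`, made up of C8, C4, C2, C9 and the two carbons that bear the chlorine atom and the methyl group. In this ring C8-C4 rises to a double bond, C4-C2 drops to a single bond and C2-C9 rises to a double bond. C8 thus goes from four bonded neighbours to three, and it still bears the ester group, now on a carbon of a double bond. C9 also goes from four bonded neighbours to three, and it keeps its hydrogen. The methyl-bearing carbon remains next to C8, and the chlorine-bearing carbon remains next to C9.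

How far a bond has come means the share that it has made of its change in Wiberg bond order between the path's two ends; energies are electronic, at B3LYP-D3(BJ)/def2-SVP, in the gas phase, counted from the minimum at the reactant end of the path. 31.0 kcal/mol up to the saddle point, -18.1 kcal/mol from end to end of the path. At the saddle point C8-C6 measures 1.89 Å (bond order 0.50) and C9-O7 measures 2.06 Å (bond order 0.32). There the two breaking bonds have come 55% of their way on the mean; in its class, 246 steps computed alike, the median is 54% and eight of ten lie between 53% and 55%: this step lies at the upper edge of that span, within a point of its end. Cut in two at their median reaction energy, -9.5 kcal/mol, these steps stand so: the more downhill half has its saddle points at a median of 54%, the other half at 54%: within a point of each other: in this class the two halves do not part; this step is of the more downhill half. Three classes computed alike, in the order of their median reaction energies, each with that median and with the median of how far the bonds have come at its saddle points: a 1,3-dipolar cycloaddition of a nitrile imine to an imine, 42 steps: -52.4 kcal/mol, 21%; this step's class, 246 steps: -9.5 kcal/mol, 54%; a retro-Diels-Alder loss of an alkyne from a 7-oxanorbornadiene to a furan, 224 steps: +11.2 kcal/mol, 60%. Over the steps of this step's class the bond in C8-C6's place is the further along at the saddle point in 0 of every 100, the one in C9-O7's place in 100; in 0 the two are level or no call can be made; in this step C9-O7 is the further along. Within one point of the median of this step's class: there lie eight of ten or more of its steps, and so much a next step of the class has to allow for. On the same geometries the more reliable ωB97M-V/def2-TZVP gives this step a barrier of 38.2 kcal/mol and a reaction energy of -12.6 kcal/mol.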